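`C/[N+:4]([CH2-:8])=[CH:2]/C#N.CN(C)[CH:5]=[CH2:1]`

Two bonds have to form, C2-C5 and C8-C1, and none has to break outright in the reaction `C/[N+:4]([CH2-:8])=[CH:2]/C#N.CN(C)[CH:5]=[CH2:1]>>CN(C)[C@@H:5]1[C@@H:2](C#N)[N:4](C)[CH2:8][CH2:1]1`. As drawn, from left to right, this step is a 1,3-dipolar cycloaddition of an azomethine ylide to an alkene. On the left stands the ylide `[CH2-:8]/[N+:4](C)=[CH:2]\C#N`, whose N4 carries a formal positive charge and a methyl group. C8 is a methylene end with a formal negative charge, bonded to N4, and a double bond joins N4 to C2, which bears one hydrogen and the cyano group. The alkene `[CH2:1]=[CH:5]N(C)C` has a terminal methylene carbon, C1, double-bonded to C5, and C5 bears one hydrogen and the dimethylamino group. On the right stands one neutral molecule, `CN(C)[C@H:5]1[CH2:1][CH2:8][N:4](C)[C@@H:2]1C#N`, a saturated five-membered ring with one nitrogen atom in it, a pyrrolidine. Its ring runs N4, C2, C5, C1, C8 and back to N4. C5-C1 drops to a single bond, and a single bond is what joins N4 to C2 on this side. N4 is now a neutral amine nitrogen. The cyano group on C2 and the dimethylamino group on C5 stand on neighbouring ring carbons, both of them stereocentres in the drawn product, each with one hydrogen. The energies are electronic, in the gas phase; both levels are run on one set of geometries, from B3LYP-D3(BJ)/def2-SVP; by reaction energy is meant the difference between the separate, relaxed molecules of the two sides. This step's reaction energy reads -51.1 kcal/mol at B3LYP-D3(BJ)/def2-SVP and -58.7 kcal/mol at ωB97M-V/def2-TZVP: a shift of -7.6 kcal/mol. For this class (449 counted steps), the shift has its median at -6.9 kcal/mol; -8.5 kcal/mol to -5.0 kcal/mol holds eight of ten; this step is among those counted and lies inside that span. For a further step in this class, the estimate of the reaction energy at ωB97M-V/def2-TZVP is the value at B3LYP-D3(BJ)/def2-SVP less 6.9 kcal/mol, usually to within 1.9 kcal/mol, as far as that span reaches from the median; what the margin covers is the shift's spread among the counted steps, not the error of either level. For this step the rule yields -51.1 kcal/mol less 6.9 kcal/mol, that is -58.0 kcal/mol; the calculation at ωB97M-V/def2-TZVP has -58.7 kcal/mol; the two values lie 0.7 kcal/mol apart, inside the margin.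

How often such an estimate holds was counted on some computed cases of the class; for further cases it may hold less often.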